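Let us begin with the bonds in `C[C@H:4]1[C:1](=O)[CH:2]=[C:3]1c1ccc(C#N)cc1>>C/[CH:4]=[C:3](\c1ccc(C#N)cc1)[CH:2]=[C:1]=O`: C1-C4 breaks, and it is the one bond that the drawing shows as lost.

We read the left side slowly. The reactant is a four-membered ring with a ketone and a ring double bond. C1 is the ketone carbon, C2 and C3 carry the double bond, and C4 closes the ring between C3 and C1. C4 bears a methyl group, C3 bears an aryl ring with a cyano group at its para position, and C2 bears a hydrogen.

Now the right side. The ring is gone, and we have an open chain. C1-C2 rises to a double bond, which leaves C1 with double bonds on both sides, to C2 and to oxygen. C3-C4 rises to a double bond, and C2-C3 drops to a single bond. The methyl group and the aryl ring stay on the atoms that held them.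

As drawn, from left to right, this step is an electrocyclic ring opening of a cyclobutenone to a vinylketene.

With the step on the board, we turn to its barrier. How high does the saddle point stand? From which point on the path do we count it? And how far does the number move when the structures stay and the method changes?

Before we write down any energy, we fix how to read it: read every energy as electronic energy at ωB97M-V/def2-TZVP on geometries from B3LYP-D3(BJ)/def2-SVP in the gas phase unless the sentence names something else, and every barrier as measured from the reactant at its lowest located minimum. With that settled, the calculation gives a 27.7 kcal/mol barrier above the reactant at its lowest located minimum, in electronic energy at ωB97M-V/def2-TZVP//B3LYP-D3(BJ)/def2-SVP in the gas phase.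

The path has its own minimum at the reactant end, and we can start the count there as well. From that point the climb comes out as a 27.7 kcal/mol barrier above the minimum at the reactant end of the path, in electronic energy at ωB97M-V/def2-TZVP//B3LYP-D3(BJ)/def2-SVP in the gas phase.

Now the method. We leave the geometries alone and write the levels in a column on the board. Level after level on the same structures (the saddle point and the minima on both sides, from B3LYP-D3(BJ)/def2-SVP), the barrier in electronic energy above the reactant at its lowest located minimum in the gas phase reads 24.9 kcal/mol at B3LYP-D3(BJ)/def2-SVP, 25.2 kcal/mol at B3LYP-D3(BJ)/6-31G(d), 26.8 kcal/mol at M06-2X/def2-TZVP, 27.3 kcal/mol at PBE0-D3(BJ)/def2-SVP and 27.7 kcal/mol at ωB97M-V/def2-TZVP.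

The level that supplied the geometries serves as our reference for the shifts. Against that reference, in electronic energy in the gas phase, the change from B3LYP-D3(BJ)/def2-SVP to B3LYP-D3(BJ)/6-31G(d)//B3LYP-D3(BJ)/def2-SVP moves the barrier, counted from the reactant at its lowest located minimum, by 0.3 kcal/mol, which counts as about the same. Next on the board, in electronic energy in the gas phase, the change from B3LYP-D3(BJ)/def2-SVP to M06-2X/def2-TZVP//B3LYP-D3(BJ)/def2-SVP raises the barrier, counted from the reactant at its lowest located minimum, by 1.9 kcal/mol. And on the third line, in electronic energy in the gas phase, the change from B3LYP-D3(BJ)/def2-SVP to PBE0-D3(BJ)/def2-SVP//B3LYP-D3(BJ)/def2-SVP raises the barrier, counted from the reactant at its lowest located minimum, by 2.4 kcal/mol.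

Where does the step lead? The step has a reaction energy between the minima at the two ends of the path, in electronic energy at B3LYP-D3(BJ)/def2-SVP in the gas phase that comes to 1.2 kcal/mol. It also has a reaction energy between the minima at the two ends of the path, in electronic energy at ωB97M-V/def2-TZVP//B3LYP-D3(BJ)/def2-SVP in the gas phase that comes to 2.0 kcal/mol.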